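`C/[N+:1]([O-:7])=[CH:9]/C1CC1.O=C1OC[CH:4]=[CH:5]1`

On C9 of the dipole `C/[N+:1]([O-:7])=[CH:9]/C1CC1` sits a cyclopropyl ring and one hydrogen, and N1 carries a methyl group beside O7. The partner `O=C1OC[CH:4]=[CH:5]1` is a ring of five atoms. In that ring an oxygen links the carbonyl carbon of the ester group to the ring methylene. C5 stands next to the carbonyl carbon, C4 stands next to the ring methylene, and a double bond joins C5 and C4.

Which atoms can join? Two bonds form on every path, and the dipole can lie across the double bond in two ways. On path 2 and path 1, C9-C5 forms and O7-C4 forms. On path 4 and path 3, C9-C4 forms and O7-C5 forms. Each orientation comes in two shapes: path 2 and path 4 pass through an exo transition state, path 1 and path 3 through an endo one. The drawn products are `CN1O[C@@H]2COC(=O)[C@@H]2[C@@H]1C1CC1` for path 2, `CN1O[C@@H]2COC(=O)[C@@H]2[C@H]1C1CC1` for path 1, `CN1O[C@@H]2C(=O)OC[C@@H]2[C@@H]1C1CC1` for path 4 and `CN1O[C@@H]2C(=O)OC[C@@H]2[C@H]1C1CC1` for path 3.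

Which paths should lie lowest? The forecaster reasoned that the carbonyl would pull electron density unevenly from the double bond. It reasoned that C5 would best carry the charge that builds, and that C9 would be its natural partner. It thought that C4 would be the less activated carbon for C9 to reach. The forecaster expected that path 2 and path 1 would lie below path 4 and path 3. It reasoned that the methyl group and the cyclopropyl ring would stand close to the other ring in the endo shape, but it was mistaken about the cyclopropyl ring, which in this Z nitrone points away from the other ring in the endo shape and towards it in the exo one. The forecaster expected that exo would lie below endo within each pair, and that orientation would weigh more than shape. The forecaster judged that path 2 would come lowest, then path 1, then path 4, with path 3 highest.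

Unless the sentence names something else, read every energy as electronic energy at ωB97M-V/def2-TZVP on geometries from B3LYP-D3(BJ)/def2-SVP in the gas phase and every barrier as measured from the separated molecules. For the four barriers, the blind forecast that the barriers would rise in the order path 2, path 1, path 4 and path 3 holds as far as the calculation tells them apart: in rising order of the barrier in electronic energy above the separated molecules at ωB97M-V/def2-TZVP//B3LYP-D3(BJ)/def2-SVP in the gas phase: path 2, 7.3 kcal/mol; path 1, 8.9 kcal/mol; path 3, 14.3 kcal/mol, and path 4, 15.3 kcal/mol, about the same.

What separates the two paths of one orientation? Path 2 and path 1 share their orientation, and the barrier in electronic energy above the separated molecules at ωB97M-V/def2-TZVP//B3LYP-D3(BJ)/def2-SVP in the gas phase of path 2 lies 1.6 kcal/mol below that of path 1. Path 2 is favoured over path 1, of the paths computed. Across all four paths the calculation finds a range of 8.0 kcal/mol between the lowest and the highest value of the barrier in electronic energy above the separated molecules at ωB97M-V/def2-TZVP//B3LYP-D3(BJ)/def2-SVP in the gas phase in the series. A second set of barriers comes from the method of the geometries. It holds a barrier on path 2 of 2.6 kcal/mol in electronic energy above the separated molecules at B3LYP-D3(BJ)/def2-SVP in the gas phase and a barrier on path 1 of 3.9 kcal/mol in electronic energy above the separated molecules at B3LYP-D3(BJ)/def2-SVP in the gas phase. The same set holds a barrier on path 4 of 9.2 kcal/mol in electronic energy above the separated molecules at B3LYP-D3(BJ)/def2-SVP in the gas phase and a barrier on path 3 of 7.8 kcal/mol in electronic energy above the separated molecules at B3LYP-D3(BJ)/def2-SVP in the gas phase.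

How far have the bonds come at the saddle points? The bond orders are of Wiberg's kind, in the IAO basis and the charges are IAO charges, at B3LYP-D3(BJ)/def2-SVP. In these terms, the transition state is central in all four paths. On average the two forming bonds stand at 43% of their change in bond order at the transition state of path 2, and on average the two forming bonds stand at 44% of their change in bond order at the transition state of path 1. For the other orientation, on average the two forming bonds stand at 42% of their change in bond order at the transition state of path 4, and on average the two forming bonds stand at 42% of their change in bond order at the transition state of path 3. As for the balance between the two forming bonds, in rising order of the synchronicity at the transition state: path 3, 0.81; path 4, 0.88, and path 2, 0.89, and path 1, 0.90, about the same. C9-C4 is further along than O7-C5 at the transition state of path 3.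

Where does the charge stand on the two alkene carbons? Path 2 shows -0.29 e on C5 at the transition state of path 2 and -0.05 e on C4. Path 1 shows -0.28 e on C5 at the transition state of path 1 and -0.05 e on C4. Path 4 shows -0.19 e on C4 at the transition state of path 4 and -0.16 e on C5. Path 3 shows -0.17 e on C4 at the transition state of path 3 and -0.17 e on C5.

The dipole's own ends come next. At C9, in rising order of the charge on C9 at the transition state: path 3, -0.03 e, and path 4, -0.03 e, about the same; path 2, 0.00 e, and path 1, 0.01 e, about the same. Does the charge on C9 go along with the barrier?

Among the four paths, in every pair that differs in both, the lower barrier in electronic energy above the separated molecules at ωB97M-V/def2-TZVP//B3LYP-D3(BJ)/def2-SVP in the gas phase goes with the more positive charge on C9 at the transition state; in one further pair the barrier differs though that charge does not.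

The other end of the dipole is O7. At this atom, in rising order of the charge on O7 at the transition state: path 1, -0.42 e, and path 2, -0.42 e, about the same; path 3, -0.39 e, and path 4, -0.39 e, about the same. Does the charge on O7 go along with the barrier?

Among the four paths, in every pair that differs in both, the lower barrier in electronic energy above the separated molecules at ωB97M-V/def2-TZVP//B3LYP-D3(BJ)/def2-SVP in the gas phase goes with the more negative charge on O7 at the transition state; in one further pair the barrier differs though that charge does not.

Now the reaction energies. In rising order of the reaction energy in electronic energy between the separate, relaxed molecules of the two sides at ωB97M-V/def2-TZVP//B3LYP-D3(BJ)/def2-SVP in the gas phase: path 2, -33.2 kcal/mol; path 1, -32.1 kcal/mol; path 4, -28.7 kcal/mol; path 3, -26.8 kcal/mol. Does the reaction energy go along with the barrier here?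

Among the four paths, in every pair that differs in both, the lower barrier in electronic energy above the separated molecules at ωB97M-V/def2-TZVP//B3LYP-D3(BJ)/def2-SVP in the gas phase goes with the lower reaction energy between the separate, relaxed molecules of the two sides.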